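`CO[C:8]1=[N:6][C@H:1](O[Si](C)(C)C)[CH2:5]1>>CO[C:8](/[N:6]=[CH:1]/O[Si](C)(C)C)=[CH2:5]`

`CO[C:8]1=[N:6][C@H:1](C2OCCO2)[CH2:5]1>>CO[C:8](/[N:6]=[CH:1]/C1OCCO1)=[CH2:5]`

Taken from left to right as drawn, each of the two reactions is a four-electron ring opening of a 1-azetine.

The trimethylsiloxy member and the 1,3-dioxolan-2-yl member start from the same kind of ring: four atoms, three carbons and one nitrogen, with a methoxy group on the carbon that is double-bonded to the nitrogen. On the left-hand side of each reaction that ring is closed by C8 double-bonded to N6, N6 joined to C1, C1 joined to the methylene carbon C5, and C5 joined back to C8. On the right-hand side stands an open chain: the methylene end C5 on C8, then N6, then C1, which carries one hydrogen and the group. C5-C1 breaks, and the ring is gone. C5-C8 rises to a double bond, N6-C1 rises to a double bond, and C8-N6 drops to a single bond.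

One group differs between the members, and on both sides of the reaction it sits directly on C1, an atom whose bonds change. In the trimethylsiloxy member an oxygen joins it to C1, and that oxygen carries a silicon with three methyl groups. The 1,3-dioxolan-2-yl group is a five-membered ring with two oxygens. Its carbon between those oxygens is the atom attached to C1.

The structures of reactants and products were optimised once, at B3LYP-D3(BJ)/def2-SVP, and both levels use them; which member has the lower, that is the more negative, reaction energy is said only for differences above 1.0 kcal/mol; gas phase and electronic energy are common to the four reaction energies; right-hand side less left-hand side, taken between the reactant and the product, each at its lowest located minimum: that is either member's reaction energy.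

At B3LYP-D3(BJ)/def2-SVP the reaction energy of the trimethylsiloxy member is -10.5 kcal/mol and that of the 1,3-dioxolan-2-yl member 4.5 kcal/mol; the difference comes to 15.0 kcal/mol, and the lower value belongs to the trimethylsiloxy member.

The reaction energies at ωB97M-V/def2-TZVP are -4.4 kcal/mol (the trimethylsiloxy member) and 9.1 kcal/mol (the 1,3-dioxolan-2-yl member), so that the trimethylsiloxy member lies 13.5 kcal/mol lower.

Run the 1,3-dioxolan-2-yl member's reaction forwards and the trimethylsiloxy member's backwards, on paper: the energy of that exchange is the 1,3-dioxolan-2-yl member's reaction energy less the trimethylsiloxy member's.

Putting ωB97M-V/def2-TZVP in place of B3LYP-D3(BJ)/def2-SVP shifts the trimethylsiloxy member's reaction energy by +6.1 kcal/mol and the 1,3-dioxolan-2-yl member's by +4.6 kcal/mol; with its sign, the difference is +15.0 kcal/mol before and +13.5 kcal/mol after the change, 1.5 kcal/mol apart.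

From 336 reactions of this class 399 pairs were formed and counted: by size, reaction energies shift by 5.2 kcal/mol in the median and differences change by 0.8 kcal/mol; eight in ten differences change by no more than 1.6 kcal/mol; of 308 pairs with a lower member at B3LYP-D3(BJ)/def2-SVP, that member is still the lower at ωB97M-V/def2-TZVP in 261, the other one in none, and the call is too close in 47; this pair was itself counted for the class.

On a further pair from this class, take the difference at ωB97M-V/def2-TZVP to be its value at B3LYP-D3(BJ)/def2-SVP: within 1.6 kcal/mol of that value eight times out of ten; the lower member stays the lower in 261 of 308 pairs that can be ranked; one reaction energy alone shifts by 5.2 kcal/mol in the median, at least double the 0.8 kcal/mol of a difference; agreement between the two settings is counted; the accuracy of either level is a separate matter.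

The rule, applied to this pair, misses by 1.5 kcal/mol, within the 1.6 kcal/mol allowed; at B3LYP-D3(BJ)/def2-SVP as at ωB97M-V/def2-TZVP, the lower reaction energy belongs to the trimethylsiloxy member.

How often such an estimate holds was counted on some computed cases of the class; for further cases it may hold less often.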